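We start at the reactant end of the path, with the whole step written across the board: `CC(=O)[N:4]1[CH2:7][CH:5]=[C:8]1c1ccccc1>>CC(=O)/[N:4]=[C:8](\c1ccccc1)[CH:5]=[CH2:7]`. The step drawn here, read from left to right, is a ring opening of N-acyl-2-azetines to N-acyl-1-azadienes.

Let us take the left side slowly. N4, C7, C5 and C8 make up a ring of four atoms. N4 carries the acetyl group, C8 carries the phenyl ring, C7 is a methylene carbon joined to N4 and to C5, and the ring's one double bond runs between C5 and C8. Now the right side. N4 and C7 have parted, the four-membered ring is gone, and what stands there is an open chain running from N4 through C8 and C5 to C7, with the acetyl group still on N4 and the phenyl ring still on C8.

Comparing the two sides bond by bond, we see that N4-C7 breaks. N4-C8 rises to a double bond, C5-C7 rises to a double bond, and C8-C5 drops to a single bond. Nothing in the drawing joins a new pair of atoms.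

What the drawing leaves open is the energy along the way and the state of N4-C7 along the way. We take these one at a time. Two conventions go up on the board now. Unless something else is named, an energy here is an electronic energy at B3LYP-D3(BJ)/def2-SVP in the gas phase and a barrier is counted from the minimum at the reactant end of the path. For the bonds, the bond orders are of Wiberg's kind, in the IAO basis and the charges are IAO charges. The path has a single stage.

Where does the transition state lie? The transition state lies at 53% of the stretch of the path in which the bonds change. What is the state of N4-C7 there? In the calculation, once 53% of the stretch of the path in which the bonds change lies behind, the electronic energy at B3LYP-D3(BJ)/def2-SVP in the gas phase has come to 37.5 kcal/mol above the minimum at the reactant end of the path; N4-C7 measures 2.02 Å (bond order 0.57).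

How high is the barrier itself? The calculation puts it at a 37.5 kcal/mol barrier in electronic energy above the minimum at the reactant end of the path at B3LYP-D3(BJ)/def2-SVP in the gas phase. Beside it stands a 39.3 kcal/mol barrier in electronic energy above the minimum at the reactant end of the path at ωB97M-V/def2-TZVP//B3LYP-D3(BJ)/def2-SVP in the gas phase.

How far has the bond change come at the transition state, taken as a whole? Judged by how far the bond change has come at the transition state, 45% (under 40% early, over 60% late), the transition state is central; the per cent of the stretch says where it lies on the way, which is another measure. And where along the stretch does N4-C7 reach the midpoint of its change? N4-C7 has made half of its change by 56% of the stretch of the path in which the bonds change.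

We keep our eyes on N4-C7 and walk on along the path. On the computed path, once 98% of the stretch of the path in which the bonds change lies behind, the electronic energy at B3LYP-D3(BJ)/def2-SVP in the gas phase has come to 19.5 kcal/mol above the minimum at the reactant end of the path; N4-C7 measures 2.32 Å (bond order 0.14). The point at 98% of that stretch is not the path's end: its energy stands 28.5 kcal/mol above the minimum at the product end of the path. The step as a whole has a reaction energy that comes to -9.0 kcal/mol in electronic energy between the minima at the two ends of the path at B3LYP-D3(BJ)/def2-SVP in the gas phase.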